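`O=[C:4]=[CH:6]Cl.CC(C)[CH:9]=[O:5]>>CC(C)[C@@H:9]1[C@@H:6](Cl)[C:4](=O)[O:5]1`

`O=[C:4]=[CH:6]Cl.COC(=O)[CH:9]=[O:5]>>COC(=O)[C@@H:9]1[C@@H:6](Cl)[C:4](=O)[O:5]1`

The two reactions shown share their class: either one, taken from left to right as drawn, is a [2+2] cycloaddition of a ketene with a carbonyl compound to a beta-lactone.

The isopropyl member and the methoxycarbonyl member share one partner on the left-hand side: chloroketene, in which C4 carries the terminal oxygen and is doubly bonded to C6, and C6 carries chlorine and hydrogen. The second molecule on the left-hand side of each member is an aldehyde, with C9 doubly bonded to O5 and carrying one hydrogen. The right-hand side of each member is one molecule, built on a four-membered ring of C9, C6, C4 and O5. Two bonds form: C6-C9 joins the chlorine-bearing carbon of the ketene to the aldehyde carbon, and C4-O5 joins the central carbon of the ketene to the aldehyde oxygen. C6-C4 drops to a single bond, and C9-O5 drops to a single bond. C6 and C9 are stereocentres on the right-hand side. The one group that is changed stands on C9: an isopropyl group, attached through its central carbon, in the isopropyl member, and a methoxycarbonyl group, attached through its carbonyl carbon, in the methoxycarbonyl member. On the left-hand side this group sits on the aldehyde carbon; on the right-hand side it sits on the ring carbon bonded to O5 and C6. C9 is an atom whose bonds change.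

Neither the kind of energy nor the medium changes: each number is an electronic reaction energy in the gas phase; lower means more negative or less positive, and a lower member is named only where the two differ by more than 1.0 kcal/mol; at neither level is a structure relaxed again: reactants and products stand as optimised at B3LYP-D3(BJ)/def2-SVP; right-hand side less left-hand side, taken between the separate, relaxed molecules of the two sides: that is either member's reaction energy.

The reaction energies at B3LYP-D3(BJ)/def2-SVP are -38.1 kcal/mol (the isopropyl member) and -39.8 kcal/mol (the methoxycarbonyl member); the difference comes to 1.7 kcal/mol, and the lower value belongs to the methoxycarbonyl member.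

The isopropyl member's reaction energy at ωB97M-V/def2-TZVP amounts to -39.1 kcal/mol, the methoxycarbonyl member's to -40.4 kcal/mol, so that the methoxycarbonyl member lies 1.3 kcal/mol lower.

Run the methoxycarbonyl member's reaction forwards and the isopropyl member's backwards, on paper: the energy of that exchange is the methoxycarbonyl member's reaction energy less the isopropyl member's.

Between B3LYP-D3(BJ)/def2-SVP and ωB97M-V/def2-TZVP the shifts in reaction energy are -1.0 kcal/mol for the isopropyl member, -0.6 kcal/mol for the methoxycarbonyl member; the difference between the two changes by 0.4 kcal/mol, from -1.7 kcal/mol to -1.3 kcal/mol.

From 357 reactions of this class 461 pairs were formed and counted: 0.4 kcal/mol is the median size of a difference's change, 0.8 kcal/mol that of a reaction energy's shift; in eight pairs out of ten the change is 0.9 kcal/mol or less; a lower member is named at B3LYP-D3(BJ)/def2-SVP in 393 pairs; at ωB97M-V/def2-TZVP that member stays lower in 382, gives way in none, and the call is too close in 11; this pair is part of that count.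

For a pair of the class that was not counted, the difference at B3LYP-D3(BJ)/def2-SVP is kept as the estimate at ωB97M-V/def2-TZVP, with 0.9 kcal/mol either way covering eight cases out of ten; in 382 of the 393 ranked pairs the lower member stays the same; one reaction energy alone shifts by 0.8 kcal/mol in the median, at least double the 0.4 kcal/mol of a difference; the accuracy of either level is not what these counts test.

The rule, applied to this pair, misses by 0.4 kcal/mol, within the 0.9 kcal/mol allowed; and the methoxycarbonyl member keeps the lower reaction energy from B3LYP-D3(BJ)/def2-SVP to ωB97M-V/def2-TZVP.

How often such an estimate holds was counted on some computed cases of the class; for further cases it may hold less often.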